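A: We begin at the reactant end of the path, where the ring is intact. Here is the step as drawn: `N#C[C@@H:5]1[C:9](=O)[CH:7]=[C:3]1c1ccncc1>>N#C/[CH:5]=[C:3](/c1ccncc1)[CH:7]=[C:9]=O`.

B: Read the left side for me.

A: C3, C5, C9 and C7 make a four-membered ring, in that order. C9 carries the carbonyl oxygen. C5 carries the cyano group and a hydrogen, and it is the one stereocentre drawn. C3 carries the pyridine ring, and C7-C3 is the ring's double bond.

B: Now the right side.

A: On the right the ring is gone. C5, C3, C7 and C9 stand in an open chain, with the cyano group still on C5, the pyridine ring still on C3 and the oxygen still on C9.

B: Name the bonds that change.

A: C9-C5 breaks. C3-C5 rises to a double bond, C9-C7 rises to a double bond, and C7-C3 drops to a single bond. No new bond forms between atoms that were apart.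

B: Give the step its name.

A: The step drawn here, read from left to right, is an electrocyclic ring opening of a cyclobutenone to a vinylketene.

B: Then set the footing for the numbers.

A: What follows is electronic energy at B3LYP-D3(BJ)/def2-SVP in the gas phase, with each barrier counted from the minimum at the reactant end of the path, wherever nothing else is named. Charges are IAO charges and bond orders are Wiberg bond orders in the IAO basis.

B: Watch C9-C5 along the path. How long is it near the start of the stretch in which the bonds change?

A: 4% into the stretch of the path in which the bonds change, the electronic energy at B3LYP-D3(BJ)/def2-SVP in the gas phase stands at 8.1 kcal/mol above the minimum at the reactant end of the path; C9-C5 is 1.67 Å long (bond order 0.80).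

B: Where does the change in C9-C5 reach its midpoint?

A: C9-C5 has made half of its change by 49% of the stretch of the path in which the bonds change.

B: Where does the transition state lie?

A: The transition state lies at 57% of that stretch.

B: How long is C9-C5 at that saddle point?

A: 57% into the stretch of the path in which the bonds change, the electronic energy at B3LYP-D3(BJ)/def2-SVP in the gas phase stands at 21.3 kcal/mol above the minimum at the reactant end of the path; C9-C5 is 2.16 Å long (bond order 0.37).

B: How high is the barrier, then?

A: The calculation gives a barrier of 21.3 kcal/mol in electronic energy above the minimum at the reactant end of the path at B3LYP-D3(BJ)/def2-SVP in the gas phase. Beside it stands a barrier of 24.2 kcal/mol in electronic energy above the minimum at the reactant end of the path at ωB97M-V/def2-TZVP//B3LYP-D3(BJ)/def2-SVP in the gas phase.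

B: Is the transition state early or late by the bond change?

A: Judged by how far the bond change has come at the transition state, 61% (under 40% early, over 60% late), the transition state is late; the per cent of the stretch says where it lies on the way, which is another measure. The path runs in one stage.

B: How long is C9-C5 near the close of the stretch?

A: 98% into the stretch of the path in which the bonds change, the electronic energy at B3LYP-D3(BJ)/def2-SVP in the gas phase stands at 12.3 kcal/mol above the minimum at the reactant end of the path; C9-C5 is 2.52 Å long (bond order 0.10). At 98% of that stretch the path is not yet at its end: the energy there lies 18.9 kcal/mol above the minimum at the product end of the path. The calculation finds a reaction energy that comes to -6.6 kcal/mol in electronic energy between the minima at the two ends of the path at B3LYP-D3(BJ)/def2-SVP in the gas phase.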